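Bonds to make, reading `FC(F)(F)[C:9]([CH:8]=[CH2:5])=[O:7].C1C[CH:2]=[CH:4]O1>>FC(F)(F)[C:9]1=[CH:8][CH2:5][C@H:2]2CCO[C@H:4]2[O:7]1`: C5-C2 and O7-C4, both new on the product side, and nothing drawn as a single bond breaks.

The step drawn here, read from left to right, is a hetero-Diels-Alder reaction of a heterodiene with an alkene.

What gets rewritten instead are the double bonds. C5-C8 drops to a single bond, C9-O7 drops to a single bond, C2-C4 drops to a single bond, and C8-C9 rises to a double bond.

The open-chain molecule on the left is the heterodiene: C5 is a methylene end, C8 carries one hydrogen, and C9 is the carbonyl carbon, with O7 and the trifluoromethyl group on it. The alkene partner is a five-membered ring with one oxygen in it. Its double bond is C2-C4, with C4 bonded to the ring oxygen and C2 bonded to a ring methylene.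

The product is a single molecule with two fused rings. The new six-membered ring runs through C9, C8, C5, C2, C4 and O7, and it shares C2-C4 with the five-membered ring. C4 ends up with two oxygens on it, O7 and the ring oxygen, plus one hydrogen. C2 has one hydrogen, and both are drawn with a defined configuration. The trifluoromethyl group sits on C9, which is bonded to O7 in the ring.

The comparison is of electronic energies in the gas phase; by reaction energy is meant the difference between the separate, relaxed molecules of the two sides; the geometries come from B3LYP-D3(BJ)/def2-SVP and stay the same at both levels.

For this step the calculation gives a reaction energy of -39.2 kcal/mol at B3LYP-D3(BJ)/def2-SVP and of -31.8 kcal/mol at B3LYP-D3(BJ)/def2-TZVP, a shift of +7.4 kcal/mol.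

Within the class, over 174 counted steps, the shift has its median at +7.1 kcal/mol; +6.6 kcal/mol to +7.9 kcal/mol holds eight of ten; this step is among those counted and lies inside that span.

Given a further step of the class, the estimate of the reaction energy at B3LYP-D3(BJ)/def2-TZVP is the value at B3LYP-D3(BJ)/def2-SVP plus 7.1 kcal/mol, give or take 0.8 kcal/mol, as far as that span reaches from the median; the margin tells how well the one level can stand in for the other in this class, not how accurate either is.

Worked on this step, -39.2 kcal/mol plus 7.1 kcal/mol makes -32.1 kcal/mol; at B3LYP-D3(BJ)/def2-TZVP the calculation gives -31.8 kcal/mol; the two values lie 0.3 kcal/mol apart, inside the margin.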